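What happens to the atoms of this molecule, and how high is the barrier of the step?

Read the drawing outward from the reacting atoms: in `O=[C:5](O)[C:1](=[C:7]=[NH:2])[OH:4]>>[H]/[N:2]=[C:7]([C:5](=O)O)/[C-:1]=[O+:4]/[H]`, C1 bears a hydroxyl group through O4 and a carboxyl group through C5, and its neighbour C7 bears the nitrogen N2, which carries one hydrogen. A carbon-carbon bond forms, a carbon-carbon bond breaks, a carbon-oxygen single bond becomes a double bond and a carbon-carbon double bond becomes a single bond: this pattern the step shares with the other members of its class, steps that start from one molecule, all from a public data set, all recomputed at one level. The class takes in which changing bonds share an atom and leaves out all else in a structure; in size the members go up to 10 non-hydrogen atoms.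

Now put atoms to those changes. The reactant is a single open-chain molecule with no formal charges: at C7 the double bond to C1 meets a second double bond, to N2, and C7 bears no further group. C5 is the carbon of the carboxyl group. The carbon-carbon bond that forms is C5-C7, and the one that breaks is C5-C1, so the carboxyl group stands on C1 in the reactant and on C7 in the product. C1-C7 drops to a single bond, and C1-O4 rises to a double bond. At the saddle point C1, C5 and C7 form a ring of three atoms, with O4 and N2 outside it. In the product C1 has C7 and O4 as its two neighbours and carries a formal negative charge, while O4, with its hydrogen, carries a formal positive charge.

B3LYP-D3(BJ)/def2-SVP for energies, geometries and harmonic frequencies alike, an ideal gas at 298.15 K and 1 atm; in this class one molecule passes through the saddle point, and barriers count from the minimum at the reactant end of the path. To reach a free energy of activation the electronic barrier is corrected for zero-point energy, for thermal enthalpy and, through minus the temperature times its change, for entropy. In free energy the barrier of this step reads 59.3 kcal/mol, in electronic energy 60.2 kcal/mol: they differ by the correction, -0.9 kcal/mol. The class is counted over 65 steps: their median correction is -1.3 kcal/mol, and four in five of them fall between -2.2 kcal/mol and -0.6 kcal/mol; the step told here lies inside that range. A margin of 0.9 kcal/mol around the electronic barrier less 1.3 kcal/mol took in at least four in five of these steps: keep it for a further step. Here: 58.9 kcal/mol with the median correction, 59.3 kcal/mol by the calculation: 0.4 kcal/mol apart, inside the margin.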